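Student: How high is the barrier for `Nc1nc(c[c:8](n1)[Cl:2])N1CCN(CC1)C.[O-:5][c:9]1ccc(cc1)F>>[O:5]([c:8]1nc(nc(N2CCN(C)CC2)c1)N)[c:9]1ccc(cc1)F.[Cl-:2]`, and what do the two changing bonds look like at the saddle point?

Tutor: On seeing the structures, the forecaster reasoned that the ring nitrogens could take up negative charge, and that this should favour attack at C8. The forecaster judged that the amino group and the piperazinyl nitrogen would both donate strongly into the ring. That donation should leave C8 much less electrophilic than in a ring without those groups. The phenoxide was expected to be a fairly soft, delocalised nucleophile, and the para fluorine should change this little. The forecaster assumed that the two partners would be strongly bound to each other in the gas phase. Part of that binding would have to be given up at the saddle point, and this should raise the barrier. The forecaster concluded that the barrier would stand above that of activated arenes and below that of an unactivated aryl chloride.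

For the bond lengths, the forecaster reasoned that chloride, the weaker base, should make the step exergonic. That would point to a somewhat early to central transition state. Even so, a ring held back in this way should demand substantial bond formation before chloride could depart. The forecaster expected C8-O5 to be well formed at the saddle point and clearly longer than in the product. The forecaster also expected C8-Cl2 to be moderately stretched beyond its normal length.

Now look at what is drawn. In the substrate C8 carries Cl2, and in the 4-fluorophenoxide O5 carries the negative charge. C8-O5 forms and C8-Cl2 breaks.

What happens here is an attack of an anionic nucleophile at an aromatic carbon that bears a halogen.

A neural network potential named OrbMol v2 yielded both geometries and energies.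

Barriers start from the complex of both partners, in gas-phase free energy (298 K and 1 atm, low modes after Grimme).

You asked how high, so take that question next. The calculation finds a barrier that comes to 18.4 kcal/mol. Only one starting arrangement and conformer of the partners was followed.

The blind guess of 20.0 kcal/mol for the barrier came out 1.6 kcal/mol too high.

The step as a whole comes with a reaction energy that comes to -23.5 kcal/mol from start to end of the path, with the products still together as one complex.

Now, how far has each bond changed? GFN2-xTB provided charges and Wiberg bond orders.

The saddle point shows C8-O5 with a bond order of 0.41 at the transition state, beside C8-Cl2 with a bond order of 0.88. On the phenoxide side of that oxygen there stands C9-O5 with a bond order of 1.22.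

Then come the distances you asked about. For the new bond, the optimised structures show a C8-O5 length of 1.36 Å at the product end of the path, and beside it a C8-O5 distance of 1.84 Å in the transition state.

The forecast of 1.85 Å for C8-O5 was 0.01 Å too long.

For the carbon-chlorine bond, the computed structures have a C8-Cl2 distance of 1.75 Å in the path's first minimum, and beside it a C8-Cl2 distance of 1.79 Å at the transition state.

The forecast of 2.10 Å for C8-Cl2 came out 0.31 Å too long. The potential aims to copy ωB97M-V in def2-TZVPD. The energy of the saddle point was lowered by three tenths of a kcal/mol, a correction fitted to DFT on like steps.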